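`CC[C:4](C)=[N+:9]=[N-:2].OC[C:3]#[CH:7]`

An ethyl group and a methyl group sit on C4 of the diazo compound, a hydroxymethyl group sits on C3 of the alkyne, and C7 carries a hydrogen, in the reaction as drawn, `CC[C:4](C)=[N+:9]=[N-:2].OC[C:3]#[CH:7]>>CC[C@:4]1(C)[N:9]=[N:2][C:3](CO)=[CH:7]1`. As drawn, from left to right, this step is a 1,3-dipolar cycloaddition of a diazo compound to an alkyne.

C4 is the carbon end of the diazo unit in `CC[C:4](C)=[N+:9]=[N-:2]`: it carries no hydrogen, and its three neighbours are the ethyl group, the methyl group and N9. N9 is the central nitrogen, with a formal positive charge, and N2 is the terminal nitrogen, with a formal negative charge. In `[CH:7]#[C:3]CO` the triple bond joins C3 and C7. C7 is the terminal carbon, with its one hydrogen. C3 is the internal carbon, and the methylene carbon of the hydroxymethyl group is bonded to it. The hydroxyl oxygen stands two bonds from C3. Neither reactant contains a ring.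

Two bonds form in this step. C4-C7 is a new bond between the substituted carbon of the diazo compound and the terminal carbon of the alkyne. N2-C3 is a new bond between the terminal nitrogen and the internal carbon of the alkyne. No bond breaks outright. C4-N9 drops to a single bond. C7-C3, triple in the alkyne, is a double bond in the product. N9-N2 is drawn as a double bond on both sides of the arrow, and the formal charges on N9 and N2 are absent from the product.

The product `CC[C@@:4]1(C)[CH:7]=[C:3](CO)[N:2]=[N:9]1` contains every atom of both reactants, and its ring has five atoms, running C4, N9, N2, C3, C7 and back to C4. The ethyl and methyl groups stay on C4, and the hydroxymethyl group stays on C3. In this product C4 has four different neighbours, namely the ethyl group, the methyl group, N9 and C7, and it is drawn with one configuration at that centre. At the saddle point the reacting atoms form a ring of five atoms. The drawings of the two ends state which atoms are joined. They leave open how far C4-C7 and N2-C3 have come at the saddle point, and where that position stands among steps of the same class.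

Counted from the complex of the two partners, the energies are electronic, at B3LYP-D3(BJ)/def2-SVP in the gas phase; how far a bond has come is measured by the share made of its change in Wiberg bond order from end to end of the path. 15.9 kcal/mol is the barrier, -48.5 kcal/mol the reaction energy. The saddle point in numbers: C4-C7 2.20 Å (bond order 0.30) and N2-C3 2.45 Å (bond order 0.21). The 233 steps of its class, computed alike, have a median of 27% for how far the two forming bonds have come at the saddle point, and eight of ten lie between 23% and 30%; here it is 25% on the mean: this step lies inside that span. These steps split at their median reaction energy, -44.0 kcal/mol: the more downhill half has its saddle points at a median of 25%, the other half at 28%: in this class the bonds have come less far at the saddle points of the more downhill steps; this step is of the more downhill half. Three classes computed alike, in the order of their median reaction energies, each with that median and with the median of how far the bonds have come at its saddle points: this step's class, 233 steps: -44.0 kcal/mol, 27%; a 1,3-dipolar cycloaddition of an azide to an alkene, 434 steps: -21.0 kcal/mol, 35%; a Diels-Alder reaction of an azine with an alkene, 210 steps: -7.0 kcal/mol, 42%. A next step of this step's class has 4 points to allow for around the class's median: eight of ten or more of its steps keep within that; less far the more downhill that next step is. For steps of this kind the more reliable ωB97M-V/def2-TZVP puts the reaction energy about 5 kcal/mol lower than B3LYP-D3(BJ)/def2-SVP does, which would make it about -54 kcal/mol for this step. At ωB97M-V/def2-TZVP the median reaction energy for this step's class would be about -49 kcal/mol in place of -44.0 kcal/mol. At ωB97M-V/def2-TZVP the median reaction energy for the Diels-Alder reaction of an azine with an alkene would be about -13 kcal/mol in place of -7.0 kcal/mol.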